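`c1([cH:9][c:5]([c:8](cc1)[O:7]C(F)(F)F)-[c:3]1[c:6](cc2c([cH:2]1)N(CC)C(CC2(C)C)=O)[CH3:10])C#CC(=O)O`

The groups beside the bond C3-C5, the moving part of this biaryl, come first: `c1([cH:9][c:5]([c:8](cc1)[O:7]C(F)(F)F)-[c:3]1[c:6](cc2c([cH:2]1)N(CC)C(CC2(C)C)=O)[CH3:10])C#CC(=O)O`

Of the four atoms beside the axis, C6 bears a methyl group, C2 bears a hydrogen, C8 bears an ether oxygen and C9 bears a hydrogen. The motion is a biaryl-type turn through the plane. The ring of C3 is fused to a lactam ring whose nitrogen bears an ethyl group, and the ring of C5 carries a carboxylic acid on an alkyne beside C9. The origin of coordinates and energies is a neural network potential, OrbMol v2.

The forecaster, seeing one substituent beside the axis on each ring, reasoned that they lay on opposite sides in the flat form, which made this the easier planar passage, since no substituent had to pass another. The methyl sliding past H9 was judged the harder contact, being bulky and able to escape only by bending ring bonds and widening angles. The oxygen O7 sliding past H2 was taken to be smaller, and its trifluoromethyl group was thought able to swing away from the axis toward the free neighbouring position, making this contact cheaper than a second methyl. Neighbouring groups were thought to add little stiffness: the ring nitrogen with its ethyl group braced the side of H2 a little, while the slim alkyne beside H9 added almost nothing. Conjugation gained in the flat form was counted as slight relief, and distortion of rings and bonds was taken to absorb some strain. The forecaster therefore placed the barrier a little below that of a dimethyl biaryl. The starting form was pictured as strongly twisted yet short of perpendicular, with the groups beside the axis pushing the rings apart and residual conjugation holding them back.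

The potential stands in for ωB97M-V/def2-TZVPD. The calculation traced the turn from the start through the saddle point to the end. At the transition state C6 faces C9 and C2 faces C8. At the transition state the twist of one ring against the other comes to 3°; it is about 60° at the start and about 70° at the end. The guess for the twist at the start, 68°, lay about 8° too wide. At the saddle point the torsion angle C6-C3-C5-C8 comes to 176°. Where C6 passes C9, H10···H9 closes to 1.89 Å in the transition state, and where C2 passes C8, H2···O7 closes to 2.00 Å at the saddle point. C3-C5 is 1.49 Å at the start, 1.51 Å in the transition state and 1.49 Å at the end, and the angle C3-C5-C9 is 121° at all three points. Counting starts at the starting minimum, in gas-phase electronic energy. The path contains a climb of 13.3 kcal/mol to the saddle point. The path was traced from a single initial conformer. The guess for the barrier, 13.0 kcal/mol, lay 0.3 kcal/mol too low. End minus start is 0.6 kcal/mol, too little to call one the lower. A second flat form, C6 beside C8, was left out.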